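`O=[S@:4]1[CH2:8][CH:9]=[CH:7][C@H:5](c2ccc(Cl)cc2)[O:1]1>>O=[S:4]=[O:1].Clc1ccc(/[CH:5]=[CH:7]/[CH:9]=[CH2:8])cc1`

`O=[N+]([O-])c1cccc([C@H:5]2[CH:7]=[CH:9][CH2:8][S@:4](=O)[O:1]2)c1>>O=[N+]([O-])c1cccc(/[CH:5]=[CH:7]/[CH:9]=[CH2:8])c1.O=[S:4]=[O:1]`

As drawn, from left to right, either reaction is a retro-hetero-Diels-Alder loss of sulfur dioxide from a sultine to a diene.

The single change: the 4-chlorophenyl member carries a 4-chlorophenyl group on C5 where the 3-nitrophenyl member carries a 3-nitrophenyl group. Everything else in the two drawings is identical. The reactant is a six-membered ring, read round as O1, S4, C8, C9, C7, C5. S4 bears a further oxygen, unlabelled and drawn double-bonded, which stays on sulfur. C8 is a methylene, C9 and C7 are the two alkene carbons, and C5 is a ring carbon with one hydrogen plus the aryl group.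

Two bonds break: C8-S4 and C5-O1. The ring opens at those two places and gives two molecules, with no new bond between atoms that were unconnected. C8-C9 rises to a double bond, C7-C5 rises to a double bond, C9-C7 drops to a single bond, and O1-S4 rises to a double bond.

Note where the varied group sits: directly on C5, an atom at one end of a breaking bond, C5-O1. In the 4-chlorophenyl member the chlorine stands para to the ring carbon attached to C5; in the 3-nitrophenyl member the nitro group stands meta to that carbon.

Products: sulfur dioxide, made of S4, O1 and the unlabelled oxygen, identical for both members, and a diene running C8, C9, C7, C5, with a terminal methylene at C8, the aryl group on C5 and a trans C5-C7 double bond.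

A barrier means, for both members, the height above the reactant at its lowest located minimum; no lower barrier is named where the two lie within 1.0 kcal/mol; the numbers compared are electronic energies at B3LYP-D3(BJ)/def2-SVP; each structure is the one optimised in the gas phase, and the solvent model is laid on it by a single point.

The 4-chlorophenyl member's barrier stands at 15.3 kcal/mol and the 3-nitrophenyl member's at 15.9 kcal/mol in the gas phase; at 0.6 kcal/mol apart the two are too close to call.

The barriers in a conductor-like polarizable continuum model of acetonitrile are 14.7 kcal/mol for the 4-chlorophenyl member and 15.9 kcal/mol for the 3-nitrophenyl member: the 4-chlorophenyl member has the lower one, by 1.2 kcal/mol.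

Going from the gas phase to the conductor-like model of acetonitrile, the barrier of the 4-chlorophenyl member moves by -0.6 kcal/mol, that of the 3-nitrophenyl member by 0.0 kcal/mol; the gap between the two, counted as the 3-nitrophenyl member's barrier less the 4-chlorophenyl member's, changes from +0.6 kcal/mol to +1.2 kcal/mol, by 0.6 kcal/mol.

With 240 pairs of 221 reactions of this class counted, a gap moves by 0.3 kcal/mol in the median where a barrier moves by 0.5 kcal/mol (sizes alone), and by 0.7 kcal/mol or less in eight pairs of ten; where the gap is called in the gas phase, in 117 pairs, the order holds in the conductor-like model of acetonitrile in 109, turns in none and is too close to call in 8; this pair is among those counted.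

Turning to a further pair of the class, the gap in the gas phase carries over to the conductor-like model of acetonitrile as it is, within 0.7 kcal/mol in eight cases of ten; against a gap's 0.3 kcal/mol, a barrier's own median move is 0.5 kcal/mol: more, but not twice as much; what is counted is how the change of medium carries through a pair, not the error of the continuum model.

For this pair the gap's move is 0.6 kcal/mol: within the 0.7 kcal/mol of eight in ten; in the gas phase the two are too close to call; in the conductor-like model of acetonitrile the 4-chlorophenyl member has the lower barrier.

How often such an estimate holds was counted on some computed cases of the class; for further cases it may hold less often.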